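`N/[C:3](=N/O)[CH:5](N)[C-:8]=[NH2+:6]`

C3-C8 has to be made and C3-C5 has to be broken, and you can read both off the reaction as drawn: `N/[C:3](=N/O)[CH:5](N)[C-:8]=[NH2+:6]>>N[C:3](=N/O)/[C:8]([NH2:6])=[CH:5]/N`. The steps of one class all share one pattern of changing bonds between the same elements; in this step a carbon-carbon bond forms, a carbon-carbon bond breaks, a carbon-carbon single bond becomes a double bond and a carbon-nitrogen double bond becomes a single bond; the members are steps that start from one molecule, taken from a public data set and computed anew. Membership goes by the changing bonds and by which of them share an atom, not by what else the molecule bears; the largest member has 9 non-hydrogen atoms.

What do you have at the start? You have a chain of three carbons, C3, C5 and C8, with C5 in the middle. C3 carries an amino group and a double bond to a nitrogen that bears a hydroxyl group. C5 carries an amino group and one hydrogen. And C8? It has two neighbours, C5 and N6, and it bears the formal negative charge. N6 bears the formal positive charge and two hydrogens, and a double bond joins it to C8. The molecule as a whole is neutral.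

Where does the unit around C3 end up? You find it on C8, the other neighbour of C5, and in the new chain C8 is the middle carbon. At the saddle point, C3, C5 and C8 form a ring of three atoms, and N6 lies outside it. What happens to the two remaining bonds? C8-N6 drops to a single bond, which makes N6 a neutral amino nitrogen, and C8-C5 rises to a double bond. In the product, C8 bears C3 and the amino group of N6, and C5 bears its amino group and its hydrogen, with formal charges on neither atom.

Both barriers count from the minimum at the reactant end of the path, at B3LYP-D3(BJ)/def2-SVP, with geometries and harmonic frequencies of that level, as an ideal gas at 298.15 K and 1 atm; in this class one molecule passes through the saddle point. A Gibbs free energy of activation adds to the electronic barrier the changes in zero-point energy, thermal enthalpy and, times minus the temperature, entropy. In free energy the barrier of this step reads 23.0 kcal/mol, in electronic energy 23.8 kcal/mol: they differ by the correction, -0.8 kcal/mol. 114 steps of the class are counted: their median correction is -1.3 kcal/mol, and four of five run from -2.2 kcal/mol to -0.5 kcal/mol; this step's correction lies inside that range. On a further step of the class take 1.3 kcal/mol off the electronic barrier and keep a margin of 0.9 kcal/mol: that held in at least four of five counted steps. Checked on this step itself: 22.5 kcal/mol from the rule, 23.0 kcal/mol from the calculation, a distance of 0.5 kcal/mol, inside the margin.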